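On seeing the structures, the forecaster thought of a methoxy group relayed along a chain while a small ring closes. The starting material is `C/C=C(N)/N=C(/C)OC`, written with labels as `C[O:9]/[C:4](C)=N\[C:5](N)=[CH:6]\C`. In it O9 carries a methyl group and is bonded to C4, C4 is doubly bonded to nitrogen, that nitrogen is bonded to C5, and C5 bears an amino group and a double bond to C6. The product is `C[O:9][CH:6](C)[C:5]1(N)N=[C:4]1C`. Here C4, C5 and the nitrogen make up a three-membered ring that keeps the double bond between nitrogen and C4, and the methoxy oxygen now stands on C6. Reading the two drawings against each other, C4-C5 forms, C6-O9 forms, C4-O9 breaks, and C5-C6 drops to a single bond. The reacting atoms C4, C5, C6 and O9 make a ring of four atoms at the saddle point.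

The forecaster reasoned that the barrier should be large on several grounds. It argued that the carbon-oxygen bond to be given up would be strengthened by the neighbouring nitrogen. It thought that closing a three-membered ring with a double bond inside would leave the product well above the open chain in energy. The forecaster judged that the amino group and the methyl groups could ease the departure of oxygen, but it expected them only to moderate the cost. It also expected the chain to give up its conjugation before new bonding could pay for it. From the costly product the forecaster inferred that the saddle point should look like the product, hence late. The old bond from C4 to oxygen was expected to be largely gone and therefore very long. The new bond from oxygen to C6 was expected to be still long yet clearly forming.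

The geometry comes first. For the bond that is given up, the optimised reactant has a C4-O9 distance of 1.36 Å at the reactant end of the path, and the saddle point has a C4-O9 distance of 1.69 Å at the transition state. On this distance, the forecast of 2.15 Å for C4-O9 was 0.46 Å too long. The new contact of the oxygen is the next to ask about. At the saddle point the calculation finds a C6-O9 distance of 2.15 Å, against a C6-O9 distance of 1.41 Å at the product end of the path. The blind forecast of 2.05 Å for C6-O9 at the transition state was 0.10 Å too short, which counts as a hit. The ring-closing bond shows a C4-C5 distance of 1.54 Å and a C4-C5 distance of 1.44 Å at the product end of the path. The structure is a true saddle point with a single imaginary frequency of 469i cm-1; within that mode, C4-O9 makes up 45% of the stretching of the three forming and breaking bonds in the imaginary mode, and C6-O9 makes up 42% of the stretching of the three forming and breaking bonds in the imaginary mode.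

How far each bond has come is a matter of bond orders, and a convention is needed: charges are IAO charges and bond orders are Wiberg bond orders in the IAO basis, at B3LYP-D3(BJ)/def2-SVP. For the ring closure, C4-C5 has made 75% of its change in bond order at the transition state. For the oxygen's old bond, C4-O9 has made 46% of its change in bond order, and for its new one, C6-O9 has made 24% of its change in bond order. The computed path adds that the path runs in one stage, and that along the path C4-C5 changes before C6-O9. The charges on the migrating oxygen are -0.33 e on O9 at the reactant end of the path and -0.46 e on O9 at the transition state; the carbon that receives it carries -0.25 e on C6 at the reactant end of the path and 0.09 e on C6 at the transition state. Over the set of bonds, on average the three forming and breaking bonds stand at 48% of their change in bond order. As to where the saddle point lies along the path, the blind forecast that the transition state would be late does not hold: this is a central transition state.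

The energies remain, and their convention is stated once: barriers are counted from the minimum at the reactant end of the path; unless something else is named they are given in electronic energy, in the gas phase, at ωB97M-V/def2-TZVP//B3LYP-D3(BJ)/def2-SVP. Between reactant and product the calculation gives a 20.9 kcal/mol reaction energy in electronic energy between the minima at the two ends of the path at ωB97M-V/def2-TZVP//B3LYP-D3(BJ)/def2-SVP in the gas phase. The climb to the saddle point comes out as a barrier of 86.1 kcal/mol in electronic energy above the minimum at the reactant end of the path at ωB97M-V/def2-TZVP//B3LYP-D3(BJ)/def2-SVP in the gas phase. Set against that figure, the blind forecast of 58.0 kcal/mol for the barrier in electronic energy above the minimum at the reactant end of the path at ωB97M-V/def2-TZVP//B3LYP-D3(BJ)/def2-SVP in the gas phase was 28.1 kcal/mol too low.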